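Take the reaction as drawn, `C[C:4]#[N+:7][O-:5].COC(=O)[C:9]1=[CH:6]CCC1=O>>COC(=O)[C@@:9]12C(=O)CC[C@@H:6]1[O:5][N:7]=[C:4]2C`, and begin with what sits on each reacting atom. On one side you have a nitrile oxide, `C[C:4]#[N+:7][O-:5]`: a methyl group stands on C4, a triple bond joins C4 to N7, N7 bears a formal plus charge, and O5, bound to N7, bears a formal minus charge. What about the partner, `COC(=O)[C:9]1=[CH:6]CCC1=O`? It is a ring of five carbons with one carbon-carbon double bond, C9-C6. C9 carries the methyl ester group and is also bound to the ring's ketone carbon, so you find two carbonyl groups attached to that one atom. C6 carries a single hydrogen and a ring methylene group.

Which atoms meet? Look at the product, `COC(=O)[C@@:9]12C(=O)CC[C@@H:6]1[O:5][N:7]=[C:4]2C`. C4 now has a new bond to C9, and O5 has a new bond to C6. Two bonds form, then, in the same step. What happens to the multiple bonds you started with? C9-C6 drops to a single bond, and C4-N7 drops from a triple to a double bond. Now count around the product: C4, N7, O5, C6 and C9 close a new ring of five atoms, and this ring shares C9-C6 with the old ring of five carbons. The methyl group on C4 and the ester group on C9 therefore stand on neighbouring atoms of the new ring. C9 ends up with four carbon neighbours: the ester carbon, the ketone carbon, C6 and C4. C6 keeps its hydrogen and gains the oxygen.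

And the saddle point between these structures? The optimised transition state has a carbonyl group s-cis to the reacting double bond, and at this saddle the reacting atoms form a ring of five atoms. How high is it?

Energies are electronic, at B3LYP-D3(BJ)/def2-SVP; the barrier is counted from the complex of the two partners; each number in a solvent rests on single points at the gas-phase geometries and is set against the gas phase; 0.5 kcal/mol or less counts as about the same. The calculation gives this step a barrier of 14.5 kcal/mol in the gas phase. In acetonitrile the conductor-like model lowers the barrier by 0.1 kcal/mol and SMD raises it by 0.3 kcal/mol: both count as about the same as in the gas phase. In toluene the conductor-like model lowers the barrier by 0.1 kcal/mol and SMD raises it by 0.7 kcal/mol: the first counts as about the same as in the gas phase. Acetonitrile and toluene leave the barrier about where the other does, 0.0 kcal/mol apart, both in the conductor-like model. By charge is meant the IAO charge. The labelled atoms are C4, the nitrile oxide carbon, with N7 and O5 beside it, and C9 and C6 of the ring double bond: at them C4-C9 and O5-C6 form, C9-C6 drops to a single bond and C4-N7 drops from a triple to a double bond. At the transition state the labelled atoms bear about as much charge, signs aside, as at the reactant end of the path. In every 100 steps computed alike whose labelled atoms bear about as much charge, signs aside, at the transition state, acetonitrile in the conductor-like model lowers the barrier in 51, raises it in 16 and leaves it about the same in 33: this step belongs to the 33 with about the same barrier; in SMD acetonitrile leaves this step's barrier about the same.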